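Which bonds have to be made and which reduced to single bonds in `O/[N:5]=[CH:3]/O.C[CH:2]=[CH2:8]>>C[CH:2]1[N:5](O)[CH:3](O)[CH2:8]1`? A carbon-carbon bond forms, a carbon-nitrogen bond forms, a carbon-carbon double bond becomes a single bond and a carbon-nitrogen double bond becomes a single bond: this step and the other members of its class, steps that start from two molecules, taken from a public data set and computed anew, share this pattern of bonds. For the class it counts which bonds change and which of them share an atom, nothing else in the molecules; no member has more than 10 non-hydrogen atoms.

C8-C3 and C2-N5 are the two bonds to be made, and each joins an atom of one molecule to an atom of the other. C2-C8 and C3-N5 are the two double bonds of the reactants, and each drops to a single bond. One molecule has a carbon-nitrogen double bond, C3-N5, with a hydroxyl group on each end. C3 also bears one hydrogen, and N5 bears nothing further. The other molecule is propene, whose double bond C2-C8 has two different ends: C2 bears the methyl group and one hydrogen, and C8 is the methylene end with two hydrogens. C8, the methylene end, bonds to C3, the carbon with the hydroxyl group, and C2, the carbon with the methyl group, bonds to N5. At the saddle point the reacting atoms C2, C8, C3 and N5 form a ring of four atoms. New in the product is a four-membered ring of one nitrogen and three carbons, with N5 bound to both C2 and C3 besides its hydroxyl group, and with C8 between the two ring carbons that carry the hydroxyl and methyl groups.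

The two barriers told here count from the separated molecules; in this class two molecules meet at the saddle point; all at B3LYP-D3(BJ)/def2-SVP, geometries and harmonic frequencies too, as ideal gases at 298.15 K and 1 atm each. To the electronic barrier are added the changes in zero-point energy and thermal enthalpy and the entropy term, which is minus the temperature times the change in entropy. In free energy the barrier of this step reads 73.4 kcal/mol, in electronic energy 62.2 kcal/mol: they differ by the correction, +11.2 kcal/mol. By itself the entropy term is +11.8 kcal/mol: two molecules that moved freely are one unit at the saddle point, and that motion is now vibration. Over 82 counted steps of the class: a median correction of +13.4 kcal/mol, +12.1 kcal/mol to +14.4 kcal/mol for four in five; this step's correction lies under that range. A margin of 1.3 kcal/mol around the electronic barrier plus 13.4 kcal/mol took in at least four in five of these steps: keep it for a further step. Applied here the rule yields 75.6 kcal/mol, the calculation 73.4 kcal/mol; that leaves 2.2 kcal/mol, which is outside the margin.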